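`CC(C)(C)Oc1cccc(-[c:7]2[n:3][s:6][c:8](=O)[o:4]2)c1`

The bonds to name are C7-O4, S6-C8, C7-N3 and C8-O4, all in this reaction: `CC(C)(C)Oc1cccc(-[c:7]2[n:3][s:6][c:8](=O)[o:4]2)c1>>CC(C)(C)Oc1cccc([C:7]#[N+:3][S-:6])c1.O=[C:8]=[O:4]`. The step drawn here, read from left to right, is a loss of carbon dioxide from a 1,3,4-oxathiazol-2-one to a nitrile sulfide.

The starting molecule is a five-membered ring with a substituted benzene ring attached to it, and it carries no formal charges. Going round the five-membered ring, the atoms are C7, N3, S6, C8 and O4, and O4 is bonded back to C7. C7 is the ring carbon that carries the benzene ring. N3 bears no substituent and is bonded to C7 and S6. S6 is the sulfur atom, bonded to N3 and C8. C8 is the carbonyl carbon: it carries an unlabelled oxygen by a double bond outside the ring, and it is bonded in the ring to S6 and O4. O4 is the ring oxygen, bonded to C8 and C7.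

The benzene ring bears a tert-butoxy group, joined through its oxygen, at the meta position relative to C7. None of the atoms of that group carries a label, and the group is drawn unchanged on both sides of the reaction. No hydrogen atom changes its place.

C7-O4 breaks. S6-C8 breaks. Those two breaks open the five-membered ring and give two separate molecules. In the ring, C7-N3 is the carbon-nitrogen double bond, and in the product it is a triple bond. C8-O4 rises to a double bond.

The new organic product is an open chain on the benzene ring: C7 now bears a triple bond to N3, N3 bears a formal positive charge, and S6 is a terminal atom with a formal negative charge and one bond, to N3. The second product is carbon dioxide, in which C8 bears two double bonds, one to O4 and one to the unlabelled oxygen.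

In this class one molecule passes through the saddle point; level, geometries and harmonic frequencies: B3LYP-D3(BJ)/def2-SVP; an ideal gas, 298.15 K, 1 atm; barriers count from the reactant at its lowest located minimum. The Gibbs free energy of activation is the electronic barrier plus the changes in zero-point energy and thermal enthalpy, plus the entropy term, which is minus the temperature times the change in entropy. A correction of -3.8 kcal/mol leads from 32.7 kcal/mol in electronic energy to 28.9 kcal/mol in free energy. By itself the entropy term is -2.4 kcal/mol: on one molecule's way to the saddle point, translation and nearly all rotation stay as they were. In the 197 reactions counted for this class the median correction is -3.4 kcal/mol, four in five from -4.0 kcal/mol to -2.9 kcal/mol; here it lies inside that range. A margin of 0.6 kcal/mol around the electronic barrier less 3.4 kcal/mol took in at least four in five of these reactions: keep it for a further reaction. For this reaction the median correction gives 29.3 kcal/mol, the computed barrier 28.9 kcal/mol: a gap of 0.4 kcal/mol, inside the margin. This step's electronic barrier is better taken from ωB97M-V/def2-TZVP, which on the same geometries gives 40.7 kcal/mol.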